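In this case the forecaster could see the structures, the bonds that change, the level and the medium, but it could see no number of the calculation. The reaction as drawn is `c1c(OC)c(cc2c(C)n[c:6]([O-:7])c(NC(C(C)C)=O)c21)OC.[CH2:9](c1ccc(F)cc1)[Br:2]>>COc1c(cc2c(C)n[c:6](c(c2c1)NC(C(C)C)=O)[O:7][CH2:9]c1ccc(cc1)F)OC.[Br-:2]`. The step is an SN2 attack on an alkyl halide by an aryloxide. In the drawn substrate the formal negative charge stands on O7, which is bonded to C6 of the ring that holds the nitrogen. An amide nitrogen stands on the ring carbon next to C6. In the fluorobenzyl bromide, C9 carries Br2 and the fluorinated ring. In the products O7 is bonded to C9 and bromide stands alone. O7-C9 forms and C9-Br2 breaks.

From these structures the forecaster reasoned that the charge on O7 would be spread over the ring nitrogen and the fused ring system. The forecaster thought that the neighbouring amide hydrogen would also interact with O7. It reasoned that both effects would make O7 a softer nucleophile than a localised alkoxide. C9 should be unhindered and bromide should be a good leaving group, while the para fluorine should change little. The forecaster concluded that the barrier should exceed that of a localised alkoxide because of the delocalisation and the amide contact. For the transition state the forecaster expected a stretched C9-Br2 and a forming O7-C9 that would remain long.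

The origin of both geometries and energies is OrbMol v2, a neural network potential. For the energies below, values are gas-phase free energy (298 K, 1 atm, low modes treated after Grimme), measured from the partners' complex, unless noted. How high is the step? The calculation arrives at a 12.9 kcal/mol barrier. The blind guess of 10.0 kcal/mol for the barrier proved 2.9 kcal/mol too low. The path was traced from a single initial conformer.

Next comes the saddle point itself. The atoms O7, C9 and Br2 define an angle O7-C9-Br2 of 168° at the saddle point. The charges and the Wiberg bond orders were taken from GFN2-xTB. The substrate has given up charge at the transition state, and the fluorobenzyl bromide has taken up charge at the transition state. In the bonding at that point the calculation finds O7-C9 with a bond order of 0.28 in the transition state and C9-Br2 with a bond order of 0.48, beside C6-O7 with a bond order of 1.32.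

That leaves the lengths of the two changing bonds. For the breaking bond, the reactants show C9-Br2 measuring 1.99 Å at the start of the path, and the transition state shows a C9-Br2 distance of 2.46 Å at the saddle. The forecast of 2.36 Å for C9-Br2 came out 0.10 Å too short. In the product the optimised structure shows O7-C9 of length 1.43 Å at the path's end, and the saddle point has O7-C9 at 2.07 Å in the transition state. The forecast of 2.05 Å for O7-C9 came out 0.02 Å too short. The potential stands in for ωB97M-V/def2-TZVPD.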